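Question: for the addition of the aryl azide `[N-:1]=[N+:7]=[N:6]c1ccc(C(F)(F)F)cc1` to the trifluoromethyl enone `[CH2:8]=[CH:9]C(=O)C(F)(F)F`, how does the barrier of one and the same saddle point differ from level to level?

Answer. Two bonds have to be made: N6-C8 forms and N1-C9 forms. None is broken outright. Written with its labels, the step is `FC(F)(F)c1ccc([N:6]=[N+:7]=[N-:1])cc1.O=C(C(F)(F)F)[CH:9]=[CH2:8]>>O=C(C(F)(F)F)[C@H:9]1[N:1]=[N:7][N:6](c2ccc(C(F)(F)F)cc2)[CH2:8]1`. In the azide `FC(F)(F)c1ccc([N:6]=[N+:7]=[N-:1])cc1`, N6 is the nitrogen that carries the aryl ring with its trifluoromethyl group, N7 is the central nitrogen with the formal positive charge, and N1 is the terminal nitrogen with the formal negative charge. In the enone `O=C(C(F)(F)F)[CH:9]=[CH2:8]`, C8 is the methylene end of the alkene and C9 is the carbon next to the carbonyl group. The aryl-bearing nitrogen thus goes to the methylene end, and the terminal nitrogen goes to the carbon that holds the trifluoroacetyl group. As drawn, C8-C9 drops to a single bond, N6-N7 drops to a single bond, and the formal charges of the azide are gone in the product `O=C(C(F)(F)F)[C@H:9]1[N:1]=[N:7][N:6](c2ccc(C(F)(F)F)cc2)[CH2:8]1`. At the saddle point the reacting atoms N1, N7, N6, C8 and C9 form a ring of five atoms, and the enone's carbonyl group there is s-trans to the reacting C8-C9 double bond.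

What is open are three things. How high does this saddle point lie above the two separated molecules? What does each of the other levels give for the barrier when it is evaluated as a single point on the optimised structures? By how much does each of them differ from the level of the geometries?

An energy needs its convention before it is named: the level is B3LYP-D3(BJ)/def2-SVP in the gas phase and the energies are given in electronic energy, unless something else is named; a barrier is counted from the separated molecules. The saddle point and the minima on both sides were optimised at that level, and the climb there comes out as a 9.7 kcal/mol barrier in electronic energy above the separated molecules at B3LYP-D3(BJ)/def2-SVP in the gas phase. Keeping that functional and changing the basis set, the calculation finds an 8.2 kcal/mol barrier in electronic energy above the separated molecules at B3LYP-D3(BJ)/6-31G(d)//B3LYP-D3(BJ)/def2-SVP in the gas phase. Next in line stands a 17.6 kcal/mol barrier in electronic energy above the separated molecules at M06-2X/def2-TZVP//B3LYP-D3(BJ)/def2-SVP in the gas phase. The fourth level yields an 18.3 kcal/mol barrier in electronic energy above the separated molecules at ωB97X-D/def2-TZVP//B3LYP-D3(BJ)/def2-SVP in the gas phase.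

The reaction energies are taken in that order of levels. At the level of the geometries the ring closure has a -25.1 kcal/mol reaction energy in electronic energy between the separate, relaxed molecules of the two sides at B3LYP-D3(BJ)/def2-SVP in the gas phase. With the other basis set it has a -26.5 kcal/mol reaction energy in electronic energy between the separate, relaxed molecules of the two sides at B3LYP-D3(BJ)/6-31G(d)//B3LYP-D3(BJ)/def2-SVP in the gas phase. The two remaining single points give a -24.1 kcal/mol reaction energy in electronic energy between the separate, relaxed molecules of the two sides at M06-2X/def2-TZVP//B3LYP-D3(BJ)/def2-SVP in the gas phase and a -24.7 kcal/mol reaction energy in electronic energy between the separate, relaxed molecules of the two sides at ωB97X-D/def2-TZVP//B3LYP-D3(BJ)/def2-SVP in the gas phase.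

Now the shifts of the barrier, level by level. Set against B3LYP-D3(BJ)/def2-SVP, B3LYP-D3(BJ)/6-31G(d)//B3LYP-D3(BJ)/def2-SVP lowers the barrier, counted from the separated molecules, by 1.5 kcal/mol, both in electronic energy in the gas phase. Set against B3LYP-D3(BJ)/def2-SVP, M06-2X/def2-TZVP//B3LYP-D3(BJ)/def2-SVP raises the barrier, counted from the separated molecules, by 7.9 kcal/mol, both in electronic energy in the gas phase. Set against B3LYP-D3(BJ)/def2-SVP, ωB97X-D/def2-TZVP//B3LYP-D3(BJ)/def2-SVP raises the barrier, counted from the separated molecules, by 8.6 kcal/mol, both in electronic energy in the gas phase.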